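Which bonds have to be made and broken in `C/[CH:7]=[N+:2](/C)[O-:6].C[C:3]#[C:4]Br>>C[C@H:7]1[N:2](C)[O:6][C:3](C)=[C:4]1Br`? As drawn, from left to right, this step is a 1,3-dipolar cycloaddition of a nitrone to an alkyne. Start with what is made: C7-C4 forms and O6-C3 forms, two new bonds, each joining an atom of one molecule to an atom of the other. And what is broken? As drawn, no link between two atoms is lost outright. What you see is a change of order in two places: C7-N2 drops to a single bond, and C4-C3 goes from a triple bond to a double bond. N2-O6 is drawn as a single bond on both sides of the arrow.

Now take the two molecules in turn. In the nitrone `C/[CH:7]=[N+:2](/C)[O-:6]` the reacting atoms run C7, N2, O6. C7 carries a methyl group and one hydrogen. N2 carries a methyl group and a formal positive charge. O6 is bonded to N2 alone and carries a formal negative charge. In the alkyne `C[C:3]#[C:4]Br`, C3 and C4 are the two ends of the triple bond. C3 carries a methyl group, and C4 carries a bromine atom.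

Which end goes to which? C7 joins the bromine-bearing carbon C4, and O6 joins the methyl-bearing carbon C3. What do you get? You get `C[C@H:7]1[N:2](C)[O:6][C:3](C)=[C:4]1Br`, and the formal charges are gone. N2 is neutral and still carries its methyl group, with C7 and O6 as its other neighbours. C3 holds its methyl group and O6, C4 holds its bromine atom and C7, and a double bond joins C3 to C4. C7 now has four different neighbours: a methyl group, a hydrogen, N2 and C4. It is drawn as a stereocentre.

So what stands at the reacting atoms? Three of them, C7, N2 and C3, bear a methyl group, C4 bears bromine, and O6 bears no group at all. At the saddle point, C7, N2, O6, C3 and C4 form a ring of five atoms.

At B3LYP-D3(BJ)/def2-SVP in the gas phase: electronic energies, counted from the complex of the two partners; a bond's progress is the share made of its change in Wiberg bond order between the path's two ends. 16.4 kcal/mol up to the saddle point, -45.3 kcal/mol from end to end of the path. At the saddle point C7-C4 measures 2.22 Å (bond order 0.31) and O6-C3 measures 2.20 Å (bond order 0.26). At the saddle point the two forming bonds have come 28% of their way on the mean; its class, 223 steps computed alike, has a median of 31%, with eight of ten from 28% to 33%: this step lies at the lower edge of that span, within a point of its end. Of these steps the half with a reaction energy of -43.3 kcal/mol or under has its saddle points at a median of 29%, the other half at 32%: in this class the bonds have come less far at the saddle points of the more downhill steps; this step is of the more downhill half. Taken class by class, 87 classes computed alike: the classes' saddle points lie at a median of 27% in the third with the most downhill median reaction energies (-107.9 kcal/mol to -31.5 kcal/mol), 39% in the middle third, 51% in the third at the uphill end (-9.5 kcal/mol to +39.7 kcal/mol); this step's class, at -43.3 kcal/mol, belongs to the first third; for related steps textbooks know this direction, the more downhill the earlier the saddle point, as the Hammond postulate. Eight of ten or more of the steps of this step's class keep within 3 points of its median; allow for as much on a next step of the class; less far the more downhill that next step is.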